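I start with the drawing: `CS(=O)(=O)/[CH:3]=[CH:1]/[CH:8]=[CH2:7].FC[CH:6]=[O:4]>>CS(=O)(=O)[C@H:3]1[CH:1]=[CH:8][CH2:7][C@@H:6](CF)[O:4]1`. C3 carries the methanesulfonyl group. C7 is an unsubstituted methylene end. C1 and C8 link C3 to C7. C6 is the aldehyde carbon, and it carries the fluoromethyl group. O4 is the carbonyl oxygen.

I count two new bonds: C7-C6 forms and C3-O4 forms. The product ring has six atoms, with O4 in it. C8-C1 rises to a double bond. C7-C8 drops to a single bond. C1-C3 drops to a single bond. C6-O4 drops to a single bond. As drawn, from left to right, this step is a hetero-Diels-Alder reaction of a diene with a heterodienophile. The transition state is endo, its reacting atoms a ring of six.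

Now the blind forecast, made from the structures alone. The forecaster reasoned that the methanesulfonyl group would drain the diene of electron density. The forecaster judged that the fluoromethyl group would leave the aldehyde an acceptor with no donor partner. It reasoned that both partners would be electron-poor, so the frontier orbital gap should be large. It expected no polar assistance and a barrier distinctly above that of a parent diene with a simple aldehyde. It thought carbonyl partners should react more sluggishly than comparable alkenes. The forecaster reasoned that trading a carbonyl pi bond and an alkene pi bond for a carbon-oxygen and a carbon-carbon single bond would be clearly favorable. It expected the lost conjugation between the sulfonyl group and the diene to temper that gain. It judged the step moderately exothermic.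

I need a convention now. The level is ωB97M-V/def2-TZVP//B3LYP-D3(BJ)/def2-SVP in the gas phase, the energies are given in electronic energy and a barrier is counted from the separated molecules, unless something else is named. The calculation finds a 22.7 kcal/mol barrier at ωB97M-V/def2-TZVP//B3LYP-D3(BJ)/def2-SVP in the gas phase, in electronic energy, above the separated molecules. On the height of this saddle point, the blind forecast of 30.0 kcal/mol for the barrier in electronic energy above the separated molecules at ωB97M-V/def2-TZVP//B3LYP-D3(BJ)/def2-SVP in the gas phase was 7.3 kcal/mol too high.

I go through the kinds of energy one at a time. Zero-point motion brings a 25.2 kcal/mol barrier at ωB97M-V/def2-TZVP//B3LYP-D3(BJ)/def2-SVP in the gas phase, in electronic energy with zero-point energy, above the separated molecules. Enthalpy brings a 24.1 kcal/mol barrier at ωB97M-V/def2-TZVP//B3LYP-D3(BJ)/def2-SVP in the gas phase, in enthalpy, above the separated molecules.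

The free energy of activation is the gap in free energy between the saddle point and its starting point, the quantity that governs a rate. The harmonic treatment gives a 38.8 kcal/mol barrier at ωB97M-V/def2-TZVP//B3LYP-D3(BJ)/def2-SVP in the gas phase, in free energy (harmonic, 1 atm), above the separated molecules. Treating the low modes differently gives a 39.3 kcal/mol barrier at ωB97M-V/def2-TZVP//B3LYP-D3(BJ)/def2-SVP in the gas phase, in free energy (low modes after Grimme, 1 atm), above the separated molecules. I change the standard state and write down a 37.4 kcal/mol barrier at ωB97M-V/def2-TZVP//B3LYP-D3(BJ)/def2-SVP in the gas phase, in free energy (low modes after Grimme, 1 M), above the separated molecules. With harmonic modes, that same standard state gives a 36.9 kcal/mol barrier at ωB97M-V/def2-TZVP//B3LYP-D3(BJ)/def2-SVP in the gas phase, in free energy (harmonic, 1 M), above the separated molecules.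

Where do I count from? So far, from the separated molecules. The two partners also form a complex at the reactant end of the path. From that complex I get a 26.7 kcal/mol barrier at ωB97M-V/def2-TZVP//B3LYP-D3(BJ)/def2-SVP in the gas phase, in electronic energy, above the complex of the two partners. In free energy the same zero gives a 30.1 kcal/mol barrier at ωB97M-V/def2-TZVP//B3LYP-D3(BJ)/def2-SVP in the gas phase, in free energy (low modes after Grimme, 1 M), above the complex of the two partners.

I check the distance between the two zeros at the geometry level. Counted from the complex of the two partners the barrier in electronic energy at B3LYP-D3(BJ)/def2-SVP in the gas phase is 8.4 kcal/mol higher than counted from the separated molecules. Keep basis-set superposition in mind: with a double-zeta basis, partners that sit close use each other's basis functions, so the complex and the saddle point both come out a few kcal/mol too low relative to the separated molecules.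

Where does the step lead? I find a reaction energy of -30.1 kcal/mol at ωB97M-V/def2-TZVP//B3LYP-D3(BJ)/def2-SVP in the gas phase, in electronic energy, between the separate, relaxed molecules of the two sides. The blind forecast of -21.0 kcal/mol for the reaction energy in electronic energy between the separate, relaxed molecules of the two sides at ωB97M-V/def2-TZVP//B3LYP-D3(BJ)/def2-SVP in the gas phase was 9.1 kcal/mol too high. The path itself has a reaction energy of -26.1 kcal/mol at ωB97M-V/def2-TZVP//B3LYP-D3(BJ)/def2-SVP in the gas phase, in electronic energy, between the minima at the two ends of the path. I also note a reaction energy of -26.5 kcal/mol at B3LYP-D3(BJ)/def2-SVP in the gas phase, in electronic energy, between the minima at the two ends of the path.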